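`[CH2:8]=[O+:4][O-:7].CC(C)C[CH:9]=[CH2:3]>>CC(C)C[CH:9]1[CH2:8][O:4][O:7][CH2:3]1`

`[CH2:8]=[O+:4][O-:7].c1csc([CH:9]=[CH2:3])c1>>c1csc([CH:9]2[CH2:8][O:4][O:7][CH2:3]2)c1`

The two reactions shown share their class: either one, taken from left to right as drawn, is a 1,3-dipolar cycloaddition of a carbonyl oxide to an alkene.

Both the isobutyl member and the 2-thienyl member have the same carbonyl oxide on the left-hand side: a methylene carbon, C8, double-bonded to O4, which carries the positive charge and is bonded to O7, which carries the negative charge. Beside it stands an alkene with a double bond between C9 and C3, where C3 is the methylene end. The right-hand side of each reaction is one molecule, with a ring of five atoms in the order C9, C8, O4, O7, C3 and the formal charges gone. Two bonds form that the left-hand side lacks: C8-C9 and O7-C3. C8-O4 drops to a single bond, and C9-C3 drops to a single bond. The one thing changed between the members is the group on C9. In the isobutyl member it is an isobutyl group, bonded to C9 through its methylene carbon. In the 2-thienyl member it is a 2-thienyl group, a ring of four carbons and one sulfur, bonded to C9 through the ring carbon next to sulfur. On the left-hand side the group stands directly on the alkene carbon C9, and on the right-hand side directly on the ring carbon C9, an atom that gains a new bond.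

Both reaction energies are defined alike: the difference between the separate, relaxed molecules of the two sides, with the left-hand side subtracted; neither the level nor the medium changes: each number is a reaction energy at B3LYP-D3(BJ)/def2-SVP in the gas phase; lower means more negative or less positive, and a lower member is named only where the two differ by more than 1.0 kcal/mol; neither kind of energy has structures of its own: structures and harmonic frequencies are those of B3LYP-D3(BJ)/def2-SVP; free energy is meant at 298.15 K, with each molecule as an ideal gas at 1 atm; both reactions join two molecules into one; the entropy lost with the free motion of two molecules enters only the free energy, with a plus sign.

The isobutyl member's reaction energy in electronic energy amounts to -66.5 kcal/mol, the 2-thienyl member's to -63.0 kcal/mol: the isobutyl member is lower in reaction energy by 3.5 kcal/mol.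

In free energy the isobutyl member shows a reaction energy of -48.4 kcal/mol, the 2-thienyl member one of -45.4 kcal/mol; the difference comes to 3.0 kcal/mol, and the lower value belongs to the isobutyl member.

The difference, the 2-thienyl member's reaction energy less the isobutyl member's, is what a formal exchange would cost or give: the 2-thienyl member's reaction forwards together with the isobutyl member's backwards.

From electronic energy to free energy, +18.1 kcal/mol is the shift of the isobutyl member's reaction energy and +17.6 kcal/mol that of the 2-thienyl member's: the difference goes from +3.5 kcal/mol to +3.0 kcal/mol, a change of 0.5 kcal/mol.

For this class the count runs over 196 pairs, which draw on 175 reactions: 0.4 kcal/mol is the median size of a difference's change, 17.9 kcal/mol that of a reaction energy's shift; in eight pairs out of ten the change is 0.8 kcal/mol or less; a lower member can be named in electronic energy in 136 pairs: in free energy the same member is lower in 121, the other in none, and the call is too close in 15; the pairs counted for the class include this pair.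

If a further pair from the class is to be judged, no correction is applied: the difference in electronic energy is taken over in free energy, and eight times out of ten that misses by 0.8 kcal/mol or less; of the 136 ranked pairs the ranking survives in 121; single reaction energies are shifted at least twice as much, 17.9 kcal/mol against 0.4 kcal/mol in the median; agreement between the two settings is counted; the accuracy of the harmonic treatment is a separate matter.

For this pair the rule is off by 0.5 kcal/mol, a miss within the 0.8 kcal/mol that covers eight pairs in ten; the isobutyl member stays the lower member, in electronic energy and in free energy.

How often such an estimate holds was counted on some computed cases of the class; for further cases it may hold less often.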